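What is in front of me? `[H]/N=[C:15]1\[N:14]=[N:11][N:12]=[C:2]1C>>C[C-:2]=[N+:12]=[N:11][N:14]=[C:15]=N` is the first reaction. `C[C:3]1([OH:5])C[CH:4]=[CH:9][CH2:10]1>>C[C:3](C[CH2:4][CH:9]=[CH2:10])=[O:5]` is the second reaction. Both drawings start from a closed ring and end at an open chain. I take them one at a time, and I begin with the first reaction.

What goes in is a five-membered ring. Going round it I meet C2, N12, N11, N14 and C15, then C2 again. Three nitrogens sit in a row, and two carbons complete the ring. C2 carries a methyl group. C15 carries an imine nitrogen outside the ring, and that nitrogen carries a hydrogen. Inside the ring, N14 and N11 share a double bond, and N12 and C2 share another. The hydrogens sit on the methyl group and on the imine nitrogen. None of them sits on a labelled atom.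

Now the changes, one bond at a time. C15-C2 breaks. That one cut opens the ring. I look for a new bond between two atoms and I find none. The remaining changes run round the old ring. C15-N14 rises to a double bond. N11-N14 drops to a single bond. N11-N12 rises to a double bond. C2-N12 is drawn double at both ends of the reaction, so I leave it as drawn.

What stands at the end? An open chain. It runs from the methyl group through C2, N12, N11, N14 and C15 to the imine nitrogen, which keeps its hydrogen. C2 now bears a formal negative charge and N12 a formal positive charge. Neither charge was drawn at the start. C15 has a double bond on each side, one to N14 and one to the end nitrogen. At the transition state the reacting atoms form a ring of five atoms. I am settled on the drawing. The calculation takes the closed ring through to the charged chain.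

All barriers here stand at ωB97M-V/def2-TZVP on geometries from B3LYP-D3(BJ)/def2-SVP in the gas phase; each barrier is counted from the minimum at the reactant end of the path. Temperature 298.15 K; zero-point and thermal terms from a frequency calculation at B3LYP-D3(BJ)/def2-SVP. From electronic energy to free energy, the first reaction's barrier in kcal/mol reads 69.5 (electronic energy), 66.6 (zero-point energy added), 66.9 (enthalpy), 66.1 (free energy, harmonic, 1 atm), 66.1 (free energy, low modes after Grimme, 1 M).

Now the second reaction. What goes in is again a five-membered ring, and here every ring member is a carbon. C3 carries a methyl group and a hydroxyl group. O5 is the hydroxyl oxygen, and H5 is its hydrogen. One way round from C3 runs through an unlabelled methylene group to C4. The other way runs straight to C10, a methylene group. C4 and C9 share the one double bond of the ring. All other hydrogens sit on carbons.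

I go through the changes. O5-H5 breaks. C4-H5 is a new bond, and H5 has crossed from oxygen to carbon. C3-C10 breaks, and the ring opens there. C3-O5 rises to a double bond. C10-C9 rises to a double bond. C9-C4 drops to a single bond. That makes two bonds that break and one that forms. At the transition state the reacting atoms form a ring of six atoms: C3, O5, H5, C4, C9 and C10.

At the end I have an open chain of six carbons. C3 is now the carbon of a ketone, with its methyl group on one side. The hydroxyl group is gone. C4 has become a methylene group, and C9 and C10 form a double bond at the far end of the chain. I take the hydroxyl ring through to the ketone chain.

The second reaction's barrier in kcal/mol: electronic energy 65.7; with zero-point energy 61.4; enthalpy 61.5; free energy (harmonic, 1 atm) 61.3; free energy (low modes after Grimme, 1 M) 61.2. A move of the standard state from 1 atm to 1 M changes neither free-energy barrier: one species goes in and one saddle point comes out in each reaction. What is left of the last step once the standard state is set aside, about +0.1 in the first reaction and about 0.0 kcal/mol in the second, is the low modes' treatment after Grimme.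

Back to the drawings. Both reactants are five-membered rings with a methyl group on a ring carbon. Each drawing has seven atoms other than hydrogen. In each, the ring bond that breaks joins two carbons. They part in much else. Three ring nitrogens and an imine stand in one drawing, a hydroxyl group and a ring of carbons in the other. One chain ends with drawn charges, and the other ends with a ketone and a double bond at its far end. Setting the two drawings next to each other, I note that one or more of the bonds that form or break in the second reaction end at a hydrogen atom, in the first reaction none does; both start from one molecule and end as one; the two are paired because their electronic barriers lie within 5.0 kcal/mol, their heavy atoms within three, they share no molecule and are not of one class. In electronic energy the first reaction's barrier is the higher by 3.8 kcal/mol, in free energy (low modes after Grimme, 1 M) by 4.9 kcal/mol: the gap has grown by 1.1 kcal/mol. Zero-point energy gives +1.4, the step to enthalpy +0.2, the step to free energy -0.6 and the last step +0.1 kcal/mol to the first reaction's barrier less the second's; a plus raises the first reaction's barrier against the second's. No other step moves the gap as far as zero-point energy does; among pairs of this kind (a hydrogen at the changing bonds in one reaction alone; both from one molecule to one) chosen as this one is, computed alike, in which one step leads at all, it is that step in 74 of every 100; zero-point energy and the step to free energy pull against each other. With zero-point energy the second reaction's barrier changes by -4.3 and the first reaction's by -2.9 kcal/mol: the lower step is the second reaction's.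

The hydroxyl group on C3 of the second reaction carries O5-H5, the bond that breaks there. The drawings show four bonds to hydrogen at the start of the first reaction and ten at the start of the second. Above 2,500 cm-1 the first reaction has four modes in the reactant and four at the saddle point, the second ten and nine; in both the first count equals the number of bonds to hydrogen atoms; the second reaction has one such mode fewer at its saddle point and one bond to hydrogen that breaks, O5-H5; the first reaction has none fewer and none that breaks. Of the two zero-point steps the modes above 2,500 cm-1 give -0.1 in the first reaction and -5.3 kcal/mol in the second, the lower in the second reaction; all other modes together give -2.8 in the first and +1.0 kcal/mol in the second. As in 79 of 100 pairs of this kind, the reaction with a hydrogen among the atoms whose bonds form or break has the lower zero-point step; this share is counted over all pairs of the kind, and asks only which zero-point step is the lower. Stretches of bonds to hydrogen make up the modes above 2,500 cm-1; the second reaction's saddle point has one such stretch fewer than the reactant, that of the bond to hydrogen that breaks, and that stretch's zero-point energy comes off the barrier; all other modes together close again 3.8 kcal/mol of the gap of 5.2 kcal/mol that the modes above 2,500 cm-1 put between the two zero-point steps.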